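Start with what is drawn: `CS[c:3]1o[cH:9][cH:8][cH:5]1` and `N#Cc1cccc([CH:2]=[O:4])c1`. In the first, a five-membered ring with one oxygen, C3 stands next to the ring oxygen and carries the methylthio group. C9, on the other side of that oxygen, carries hydrogen. C5 and C8 lie between them, C5 beside C3 and C8 beside C9. In the second, the carbonyl carbon C2 carries a hydrogen and a benzene ring with a cyano group on it, and O4 is the carbonyl oxygen.

What has to be known next is which ends meet. Two pairings are possible. In `CS[c:3]1o[cH:9][cH:8][cH:5]1.N#Cc1cccc([CH:2]=[O:4])c1>>CS[C@:3]12O[C@H:9]([CH:8]=[CH:5]1)[C@H:2](c1cccc(C#N)c1)[O:4]2`, C9-C2 and C3-O4 form: this is the meta pairing. In `CS[c:3]1o[cH:9][cH:8][cH:5]1.N#Cc1cccc([CH:2]=[O:4])c1>>CS[C@@:3]12O[C@@H:9]([CH:8]=[CH:5]1)[O:4][C@H:2]2c1cccc(C#N)c1`, C3-C2 and C9-O4 form: this is the ortho pairing. In both, the reacting atoms form a ring of six atoms at the transition state. In both, C8-C5 rises to a double bond and C2-O4 drops to a single bond. Each pairing also goes by two names. The endo meta product `CS[C@@:3]12[CH:5]=[CH:8][C@@H:9](O1)[C@H:2](c1cccc(C#N)c1)[O:4]2` and the exo meta product `CS[C@@:3]12[CH:5]=[CH:8][C@@H:9](O1)[C@@H:2](c1cccc(C#N)c1)[O:4]2` have the same bonds, as do the endo ortho product `CS[C@@:3]12[CH:5]=[CH:8][C@@H:9]([O:4][C@H:2]1c1cccc(C#N)c1)O2` and the exo ortho product `CS[C@@:3]12[CH:5]=[CH:8][C@@H:9]([O:4][C@@H:2]1c1cccc(C#N)c1)O2`. Within each couple, the drawings differ in the configuration at C2.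

What should one think from the structures alone? The forecaster reasoned that the methylthio group would push electron density toward C9, and that C9 would attack the electrophilic carbon C2. It reasoned that positive character would then build on C3, next to the sulfur and the ring oxygen. The forecaster expected that both meta paths would lie below both ortho paths. The forecaster judged that an endo aryl group would press on the C8-C5 alkene. Exo should therefore lie below endo in each pairing, and the endo ortho path should be the highest of all.

Unless something else is named, an energy here is an electronic energy at ωB97M-V/def2-TZVP on geometries from B3LYP-D3(BJ)/def2-SVP in the gas phase and a barrier is counted from the separated molecules. Now the four barriers. The blind forecast that the barriers would rise in the order the exo meta path, the endo meta path, the exo ortho path and the endo ortho path does not hold: in rising order of the barrier in electronic energy above the separated molecules at ωB97M-V/def2-TZVP//B3LYP-D3(BJ)/def2-SVP in the gas phase: the endo meta path, 19.3 kcal/mol; the exo meta path, 20.9 kcal/mol; the endo ortho path, 22.6 kcal/mol; the exo ortho path, 24.2 kcal/mol.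

How far apart do the two meta paths stand? The barrier in electronic energy above the separated molecules at ωB97M-V/def2-TZVP//B3LYP-D3(BJ)/def2-SVP in the gas phase of the endo meta path lies 1.6 kcal/mol below that of the exo meta path. On that comparison, the endo meta path is favoured over the exo meta path, of the paths computed. And the ortho paths, set against the same reference? Against the endo ortho path, the barrier in electronic energy above the separated molecules at ωB97M-V/def2-TZVP//B3LYP-D3(BJ)/def2-SVP in the gas phase of the endo meta path lies 3.3 kcal/mol below that of the endo ortho path. Against the exo ortho path, the barrier in electronic energy above the separated molecules at ωB97M-V/def2-TZVP//B3LYP-D3(BJ)/def2-SVP in the gas phase of the endo meta path lies 4.9 kcal/mol below that of the exo ortho path.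

Next question: where does each path arrive? In rising order of the reaction energy in electronic energy between the separate, relaxed molecules of the two sides at ωB97M-V/def2-TZVP//B3LYP-D3(BJ)/def2-SVP in the gas phase: the endo ortho path, 1.5 kcal/mol, and the endo meta path, 1.9 kcal/mol, and the exo meta path, 2.2 kcal/mol, and the exo ortho path, 2.2 kcal/mol, about the same.

What, then, separates the transition states? Two bonds form on every path, and a sceptic wants to know whether they form at one pace. The bond orders are of Wiberg's kind, in the IAO basis, at B3LYP-D3(BJ)/def2-SVP. The transition state is central in all four paths.

Take the endo meta path. C9-C2 has made 73% of its change in bond order at the transition state of the endo meta path, and C3-O4 has made 39% of its change in bond order. At the transition state of the endo meta path, C9-C2 is further along than C3-O4. Is its exo partner any different? C9-C2 has made 70% of its change in bond order at the transition state of the exo meta path, and C3-O4 has made 39% of its change in bond order. At the transition state of the exo meta path, C9-C2 is further along than C3-O4.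

And the ortho pairing? C3-C2 has made 58% of its change in bond order at the transition state of the endo ortho path, and C9-O4 has made 50% of its change in bond order. C3-C2 has made 54% of its change in bond order at the transition state of the exo ortho path, and C9-O4 has made 56% of its change in bond order. At the transition state of the exo ortho path, C9-O4 and C3-C2 are about equally far along.

Can the balance between the two bonds be put in one number per path? In rising order of the synchronicity at the transition state: the endo meta path, 0.69, and the exo meta path, 0.71, about the same; the endo ortho path, 0.92; the exo ortho path, 0.99.

What does the method behind the geometries give for these barriers? The meta paths come to a barrier of 18.0 kcal/mol in electronic energy above the separated molecules at B3LYP-D3(BJ)/def2-SVP in the gas phase on the endo meta path and a barrier of 20.0 kcal/mol in electronic energy above the separated molecules at B3LYP-D3(BJ)/def2-SVP in the gas phase on the exo meta path. The ortho paths come to a barrier of 21.4 kcal/mol in electronic energy above the separated molecules at B3LYP-D3(BJ)/def2-SVP in the gas phase on the endo ortho path and a barrier of 22.2 kcal/mol in electronic energy above the separated molecules at B3LYP-D3(BJ)/def2-SVP in the gas phase on the exo ortho path.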